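`C/[CH:9]=[CH:1]/[CH:7]=[CH:8]/Cl.FC[CH:6]=[O:5]`

What stays the same in both reactions? The diene `C/[CH:9]=[CH:1]/[CH:7]=[CH:8]/Cl` is common to both, and its two ends meet the carbonyl group of an aldehyde. C9, the end with the methyl group, bonds to the carbonyl carbon C6. C8, the end with the chlorine, bonds to the carbonyl oxygen O5. The fluoro reaction as drawn is `C/[CH:9]=[CH:1]/[CH:7]=[CH:8]/Cl.FC[CH:6]=[O:5]>>C[C@@H:9]1[CH:1]=[CH:7][C@H:8](Cl)[O:5][C@H:6]1CF`. Two bonds form, C9-C6 and C8-O5, and a six-membered ring closes. C1-C7 rises to a double bond, while C9-C1, C7-C8 and C6-O5 each drop to a single bond.

What is changed? Only the aldehyde: it is `FC[CH:6]=[O:5]` in the fluoro member and `CCOC[CH:6]=[O:5]` in the ethoxy member. The fluorine or the ethoxy group stands on the carbon attached to C6. That carbon gains no bond itself, but its neighbour C6 does.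

What does this swap do to the barrier, what happens at the transition state, and where does the step end?

The barrier comes first. The setting, unless another is named: electronic energy, ωB97M-V/def2-TZVP//B3LYP-D3(BJ)/def2-SVP, the gas phase, with a barrier measured from the separated molecules. In the calculation, going from the fluoro member to the ethoxy member raises the barrier in electronic energy above the separated molecules at ωB97M-V/def2-TZVP//B3LYP-D3(BJ)/def2-SVP in the gas phase by 2.0 kcal/mol, from 25.7 kcal/mol to 27.7 kcal/mol.

Now the transition states. In the fluoro member the reacting atoms form a ring of six atoms, exo, and in the ethoxy member they form a ring of six atoms, exo. Bond orders are Wiberg bond orders in the IAO basis, at B3LYP-D3(BJ)/def2-SVP. The changed carbon is attached to C6, and the bond to ask about is C9-C6. How far has it come in each member, and then how far has C8-O5 come? The two members are about the same in the mean share of their change in bond order that the two forming bonds have made, the share of its change in bond order that C9-C6 has made, the share of its change in bond order that C8-O5 has made and the synchronicity, all at the transition state. Along the path, the transition state is central in both members.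

Where does each step end? The fluoro member closes to `C[C@@H:9]1[CH:1]=[CH:7][C@H:8](Cl)[O:5][C@H:6]1CF` and the ethoxy member to `CCOC[C@H:6]1[O:5][C@H:8](Cl)[CH:7]=[CH:1][C@@H:9]1C`, each a six-membered ring holding O5, with the chlorine on C8. Set side by side, the reaction energy in electronic energy between the separate, relaxed molecules of the two sides at ωB97M-V/def2-TZVP//B3LYP-D3(BJ)/def2-SVP in the gas phase for the ethoxy member, -31.5 kcal/mol, is higher than that for the fluoro member, -33.3 kcal/mol.

Finally the barriers return, this time from the geometry's own level: the barrier in electronic energy above the separated molecules at B3LYP-D3(BJ)/def2-SVP in the gas phase for the fluoro member, 19.3 kcal/mol, is lower than that for the ethoxy member, 21.3 kcal/mol.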